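At the reactant end of the path, the molecule is `CC(C)(C)C[C:6](C)=[O+:4][BH3-:7]`. C6 carries a methyl group and a methylene group that leads on to a tert-butyl group, and it is double-bonded to O4. O4 in turn is bonded to B7, and B7 holds three hydrogens, one of them named H7. As drawn, O4 bears a formal plus charge and B7 a formal minus charge. At this end every bond stands as drawn.

The reaction as drawn is `CC(C)(C)C[C:6](C)=[O+:4][BH3-:7]>>CC(C)(C)C[C@H:6](C)[O:4][BH2:7]`. The step drawn here, read from left to right, is a hydride shift from boron to carbon in the Lewis adduct of a borane and a carbonyl compound. Reading the two sides against each other, H7 is the one atom that changes partners: H7-C6 forms and B7-H7 breaks. C6-O4 drops to a single bond. C6 starts with three neighbours, namely O4, the methyl carbon and the methylene carbon, and on the right-hand side H7 is its fourth. B7 and C6 are bonded to each other on neither side; they are linked through O4 on both. B7 keeps its two other hydrogens, and the formal charges on O4 and B7 are gone from the right-hand side. The methyl group, the methylene group and the tert-butyl group stand alike on both sides of the arrow.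

What follows is electronic energy at B3LYP-D3(BJ)/def2-SVP in the gas phase wherever nothing else is named, with each barrier counted from the minimum at the reactant end of the path. Bond orders are Wiberg bond orders in the IAO basis and charges are IAO charges.

The atom to watch is H7, with its distances to C6 and to B7. 1% into the stretch of the path in which the bonds change, the electronic energy at B3LYP-D3(BJ)/def2-SVP in the gas phase stands at 17.0 kcal/mol above the minimum at the reactant end of the path; H7-C6 is 2.10 Å long (bond order 0.05), B7-H7 is 1.24 Å long (0.89).

Where does the transition state lie? The transition state lies at 2% of the stretch of the path in which the bonds change.

How high is the barrier? The calculation gives a 17.1 kcal/mol barrier in electronic energy above the minimum at the reactant end of the path at B3LYP-D3(BJ)/def2-SVP in the gas phase. Beside it stands a 15.4 kcal/mol barrier in electronic energy above the minimum at the reactant end of the path at ωB97M-V/def2-TZVP//B3LYP-D3(BJ)/def2-SVP in the gas phase.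

How far have H7-C6 and B7-H7 moved in bond order at the transition state? The two forming and breaking bonds have made 6% of their change in bond order at the transition state, on average: by that measure (under 40% early, over 60% late) it is early; where it lies on the way, in per cent of the stretch, is another measure.

The path runs in one stage. The bonds to look at next are again H7-C6 and B7-H7. 74% into the stretch of the path in which the bonds change, the electronic energy at B3LYP-D3(BJ)/def2-SVP in the gas phase stands at 3.8 kcal/mol below the minimum at the reactant end of the path; H7-C6 is 1.14 Å long (bond order 0.79), B7-H7 is 1.76 Å long (0.11).

At 74% of that stretch the path is not yet at its end: the energy there lies 24.3 kcal/mol above the minimum at the product end of the path. The calculation puts the step at a -28.1 kcal/mol reaction energy in electronic energy between the minima at the two ends of the path at B3LYP-D3(BJ)/def2-SVP in the gas phase.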